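What barrier does the calculation give for the reaction of `[CH2:4]=[C:3](C)C` with `[CH2:7]=[N:6][OH:1]` to `CC(C)(C)CN=O`, and how does the number differ from level to level?

Two new bonds have to be made, C3-C7 and C4-H1, and one has to be broken, O1-H1. H1 leaves the oxygen O1 and ends on the carbon C4, while C7 becomes attached to C3. Three further bonds change as drawn: C3-C4 drops to a single bond, C7-N6 drops to a single bond, and N6-O1 rises to a double bond. The product therefore has C3 bonded to four carbons: its two methyl groups, C4, which is now a third methyl group, and C7, a methylene group linking C3 to N6. At the saddle point, the reacting atoms O1, N6, C7, C3, C4 and H1 form a ring of six atoms.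

The saddle point and the minima on both sides were optimised at B3LYP-D3(BJ)/def2-SVP in the gas phase, and every other level here is a single point on those geometries. Two questions are open. How high does the saddle point lie at the level of the optimisation? And what do the other levels give for it, each set against that level?

Energies are given in electronic energy at B3LYP-D3(BJ)/def2-SVP in the gas phase, unless something else is named, and a barrier is counted from the separated molecules. The calculation places this saddle point at a barrier of 27.7 kcal/mol in electronic energy above the separated molecules at B3LYP-D3(BJ)/def2-SVP in the gas phase.

The next level keeps the basis set used so far. This one yields a barrier of 34.3 kcal/mol in electronic energy above the separated molecules at B3LYP/def2-SVP//B3LYP-D3(BJ)/def2-SVP in the gas phase. Set against B3LYP-D3(BJ)/def2-SVP, B3LYP/def2-SVP//B3LYP-D3(BJ)/def2-SVP raises the barrier, counted from the separated molecules, by 6.6 kcal/mol, both in electronic energy in the gas phase.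

Two levels remain, and they share a basis set of their own, each with a different functional. The first of them gives a barrier of 35.7 kcal/mol in electronic energy above the separated molecules at M06-2X/def2-TZVP//B3LYP-D3(BJ)/def2-SVP in the gas phase. Set against B3LYP-D3(BJ)/def2-SVP, M06-2X/def2-TZVP//B3LYP-D3(BJ)/def2-SVP raises the barrier, counted from the separated molecules, by 7.9 kcal/mol, both in electronic energy in the gas phase.

The second of them arrives at a barrier of 35.6 kcal/mol in electronic energy above the separated molecules at ωB97M-V/def2-TZVP//B3LYP-D3(BJ)/def2-SVP in the gas phase. Set against B3LYP-D3(BJ)/def2-SVP, ωB97M-V/def2-TZVP//B3LYP-D3(BJ)/def2-SVP raises the barrier, counted from the separated molecules, by 7.9 kcal/mol, both in electronic energy in the gas phase.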